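`CC/[C:8]([CH:1]=[CH2:4])=[CH:10]/[CH:5]=[CH:11]\[CH3:3]>>CC[C:8](=[CH:1]/[CH3:4])/[CH:10]=[CH:5]\[CH:11]=[CH2:3]`

`CCOC(=O)/[C:8]([CH:1]=[CH2:4])=[CH:10]/[CH:5]=[CH:11]\[CH3:3]>>CCOC(=O)[C:8](=[CH:1]/[CH3:4])/[CH:10]=[CH:5]\[CH:11]=[CH2:3]`

Each of the two reactions drawn here, read from left to right, is a [1,7]-sigmatropic hydrogen shift.

One change separates the two structures: C8 carries an ethyl group in the ethyl member and an ethoxycarbonyl group, bonded through its carbonyl carbon, in the ethoxycarbonyl member. Everything else is common to the pair. Each reactant is an open-chain conjugated triene on a backbone of seven carbons, read in the order C4, C1, C8, C10, C5, C11, C3. C4 is a methylene end and C3 is a methyl end. As drawn, H3-C4 forms and H3-C3 breaks, so H3 passes from one end of the backbone to the other. The double bonds shift one place along the chain: C1-C4 drops to a single bond, C10-C8 drops to a single bond, C11-C5 drops to a single bond; C8-C1 rises to a double bond, C5-C10 rises to a double bond, C3-C11 rises to a double bond. Location of the group, for my notes: C8 is a backbone atom two bonds along from C4 and four bonds along from C3, so the group sits further off from both atoms that exchange H3. Each product is again a triene on this backbone, now with a methyl end at C4 and a methylene end at C3.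

Two barriers that lie 1.0 kcal/mol or less apart count as too close to call; no structure is optimised anew in the solvent model: the geometries are the gas-phase ones; the two barriers have the same kind of zero: the reactant at its lowest located minimum; the kind of energy and the level stay the same throughout: electronic energy, at B3LYP-D3(BJ)/def2-SVP.

In the gas phase the calculation gives 22.9 kcal/mol for the ethyl member and 20.7 kcal/mol for the ethoxycarbonyl member; the gap is 2.2 kcal/mol, and the lower barrier is the ethoxycarbonyl member's.

In a conductor-like polarizable continuum model of toluene one finds a barrier of 23.3 kcal/mol for the ethyl member and of 20.9 kcal/mol for the ethoxycarbonyl member: the ethoxycarbonyl member has the lower barrier, by 2.4 kcal/mol.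

Between the gas phase and the conductor-like model of toluene the two barriers move by +0.4 kcal/mol (the ethyl member) and +0.2 kcal/mol (the ethoxycarbonyl member); with its sign, as the ethoxycarbonyl member's barrier less the ethyl member's, the gap reads -2.2 kcal/mol and then -2.4 kcal/mol: a move of 0.2 kcal/mol.

Among 164 counted pairs that 66 reactions of the class form, the same change of medium moves a barrier by 0.3 kcal/mol in the median and a pair's gap by 0.1 kcal/mol, sizes without sign; eight of ten gaps move by 0.3 kcal/mol or less; among the 102 pairs with a called gap in the gas phase the order is the same in the conductor-like model of toluene for 98, the other way round for none and too close to call for 4; this pair is one of those counted.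

With a further pair of the class in view, the gap in the gas phase stands for the gap in the conductor-like model of toluene, give or take 0.3 kcal/mol in eight cases of ten; a single barrier is another matter: its median move, 0.3 kcal/mol, is at least twice the gap's, 0.1 kcal/mol; these numbers leave aside how near the continuum model comes to the truth.

This pair's own move of the gap, 0.2 kcal/mol, lies within the 0.3 kcal/mol that covers eight cases of ten; the pair's order holds: the ethoxycarbonyl member has the lower barrier in the gas phase and in the conductor-like model of toluene.

How often such an estimate holds was counted on some computed cases of the class; for further cases it may hold less often.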